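`C[Si](C)(C)C[C:1]1=[CH:10][C@:6]2(C)[N:8]=[N:5][C@H:2]1[N:4]=[N:7]2`

A: The forecaster thought at once of the bridgehead carbons C2 and C6 and of the dinitrogen they would let go.

B: Put the step in front of us before we go on.

A: As drawn it runs `C[Si](C)(C)C[C:1]1=[CH:10][C@:6]2(C)[N:8]=[N:5][C@H:2]1[N:4]=[N:7]2>>C[Si](C)(C)C[c:1]1[cH:2][n:5][n:8][c:6](C)[cH:10]1.[N:4]#[N:7]`. As drawn, from left to right, this step is a retro-Diels-Alder loss of dinitrogen from the bicyclic adduct of an azine and an alkyne.

B: What can anybody read off that drawing, with no calculation at hand?

A: C6-N7 and N4-C2 break, and N4 and N7 leave as dinitrogen. The atoms C1, C2, N5, N8, C6 and C10 remain as a six-membered ring. In the reactant that ring has a double bond between C1 and C10 and another between N5 and N8. C6 bears a methyl group, C2 bears a hydrogen, and the trimethylsilylmethyl group stands on C1.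

B: Good. Where did the forecaster look for the driving force?

A: The forecaster reasoned that the strong triple bond of the departing dinitrogen and the stabilisation gained in the ring would far outweigh the two single bonds and the nitrogen-nitrogen double bond lost. It concluded that the transition state should be early and should stay close to the reactant. The forecaster expected a modest stretch of the breaking bonds to be enough. It also expected a barrier on the low side.

B: Did it treat the two bridgeheads alike?

A: The forecaster reasoned that the methyl group should let C6 tolerate partial positive or radical character better than C2. It expected C6-N7 to be the longer of the two breaking bonds at the transition state.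

B: Then over to the calculation. How high is the climb?

A: Energies are given in enthalpy at ωB97M-V/def2-TZVP//B3LYP-D3(BJ)/def2-SVP in the gas phase and a barrier is counted from the minimum at the reactant end of the path, unless something else is named. The calculation arrives at a 1.3 kcal/mol barrier at ωB97M-V/def2-TZVP//B3LYP-D3(BJ)/def2-SVP in the gas phase, in enthalpy, above the minimum at the reactant end of the path. The blind forecast of 9.0 kcal/mol for the barrier in enthalpy above the minimum at the reactant end of the path at ωB97M-V/def2-TZVP//B3LYP-D3(BJ)/def2-SVP in the gas phase turned out 7.7 kcal/mol too high.

B: And the step as a whole, from one end to the other?

A: For the whole step there is a -63.7 kcal/mol reaction energy at ωB97M-V/def2-TZVP//B3LYP-D3(BJ)/def2-SVP in the gas phase, in enthalpy, between the minima at the two ends of the path.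

B: Now the breaking bonds, one at a time. What happens to C6-N7 on the way up?

A: In the calculation the path runs from C6-N7 at 1.53 Å at the reactant end of the path to C6-N7 at 1.70 Å at the transition state. The forecast of 2.05 Å for C6-N7 turned out 0.35 Å too long.

B: And the bond at the other bridgehead?

A: The computed path there runs from N4-C2 at 1.52 Å at the reactant end of the path to N4-C2 at 1.67 Å at the transition state. The forecast of 1.95 Å for N4-C2 turned out 0.28 Å too long.

B: Lengths are one measure. How much of each bond remains at the saddle point?

A: By bond order is meant the Wiberg bond order in the IAO basis, by charge the IAO charge, at B3LYP-D3(BJ)/def2-SVP. The two breaking bonds show C6-N7 with a bond order of 0.69 at the transition state and N4-C2 with a bond order of 0.72.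

B: What do the neighbouring bonds look like at that same point?

A: The departing pair has N7-N4 with a bond order of 2.19. Inside the ring, the bonds at C6 show C6-N8 with a bond order of 1.02 and C6-C10 with a bond order of 1.08. Those at C2 show C2-N5 with a bond order of 1.05 and C2-C1 with a bond order of 1.06. The two drawn double bonds of the ring stand with N5-N8 with a bond order of 1.82 and C10-C1 with a bond order of 1.69.

B: What does the motion across the saddle point look like?

A: The optimised structure has a single imaginary frequency of 429i cm-1. C6-N7 makes up 51% of the stretching of the two breaking bonds in the imaginary mode, and N4-C2 makes up 49% of the stretching of the two breaking bonds in the imaginary mode. The path has a single stage, and along the path C6-N7 and N4-C2 change together.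

B: How far have the two bonds come on their way to the product?

A: C6-N7 has covered 24% of the way to its product bond order at the transition state, and N4-C2 has covered 22% of the way to its product bond order. On average the two breaking bonds stand at 23% of their change in bond order.

B: Where on the path does that leave the saddle point?

A: The blind forecast that the transition state would be early holds: the transition state is early.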